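Which bonds have to be made and broken in `CC(=O)OC[C:7](/[CH:9]=[CH:6]\[CH:2]=[CH:3]\C)=[C:5]=O>>CC(=O)OC[C:7]1=[CH:9][CH:6]=[CH:2][C@@H:3](C)[C:5]1=O`, and where does this step stand within its class?

The step drawn here, read from left to right, is a six-electron ring closure of a dienylketene to a cyclohexa-2,4-dienone.

C5-C3 forms as the one new bond. Nothing is cut apart: C5-C7, C9-C6 and C2-C3 each drop to a single bond, and C7-C9 and C6-C2 each rise to a double bond.

On the left stands an open-chain ketene. C5 is the central carbon of the ketene unit, double-bonded to its oxygen and to C7. C7 also carries a methylene bearing the acetate ester group. C9 is the next carbon along the open chain, which ends at C3 with a methyl group. Across the double bond between C9 and C6, C7 and C2 stand cis; across the double bond between C2 and C3, C6 and the methyl group stand trans.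

On the right stands a ring ketone whose ring runs C5, C7, C9, C6, C2, C3 and back to C5. C5 is its carbonyl carbon. C3 carries a hydrogen, the methyl group, C2 and C5, and it is a stereocentre with the configuration as drawn.

Electronic energies in the gas phase are used throughout; by reaction energy is meant the difference between the reactant and the product, each at its lowest located minimum; both levels are run on one set of geometries, from B3LYP-D3(BJ)/def2-SVP.

For this step the calculation gives a reaction energy of -25.9 kcal/mol at B3LYP-D3(BJ)/def2-SVP and of -22.5 kcal/mol at B3LYP-D3(BJ)/def2-TZVP, a shift of +3.4 kcal/mol.

In this class, with 127 steps counted, the median shift is +3.3 kcal/mol and eight of ten fall between +2.5 kcal/mol and +4.2 kcal/mol; among those counted, this step lies inside that span.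

With a further step of this class in hand, add 3.3 kcal/mol to its reaction energy at B3LYP-D3(BJ)/def2-SVP to estimate the one at B3LYP-D3(BJ)/def2-TZVP, with a margin of 0.9 kcal/mol, that span's farthest reach from its median; what the margin covers is the shift's spread among the counted steps, not the error of either level.

On this step: -25.9 kcal/mol plus 3.3 kcal/mol gives -22.6 kcal/mol; the value computed at B3LYP-D3(BJ)/def2-TZVP is -22.5 kcal/mol; the difference, 0.1 kcal/mol, is inside the margin.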